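`CC[N+:4](=[CH2:1])[O-:7].C/[N:8]=[CH:6]/CC(F)(F)F>>CC[N:4]1[CH2:1][N:8](C)[C@@H:6](CC(F)(F)F)[O:7]1`

`CC[N+:4](=[CH2:1])[O-:7].C/[N:8]=[CH:6]/CC(F)F>>CC[N:4]1[CH2:1][N:8](C)[C@@H:6](CC(F)F)[O:7]1`

One class holds both reactions shown: taken from left to right as drawn, either one is a 1,3-dipolar cycloaddition of a nitrone to an imine.

Same in both: the nitrone on the left-hand side, with an ethyl group on N4, the methylene carbon C1 double-bonded to N4, and O7 singly bonded to N4, formal plus on N4 and formal minus on O7. Its partner in each case is an imine with a methyl group on N8 and a double bond between N8 and C6; C6 carries a hydrogen and a methylene carbon, and that methylene carbon holds the fluorinated group. The right-hand side of each is one neutral molecule, a five-membered ring running N4, C1, N8, C6, O7 and back to N4. Two bonds form: C1-N8 and O7-C6. C1-N4 drops to a single bond, N8-C6 drops to a single bond, and the formal charges are gone. The one changed group is that fluorinated end: three fluorines on its carbon in the trifluoromethyl member, two fluorines and a hydrogen in the difluoromethyl member. It sits further off from the bonds that change, on both sides: a methylene carbon stands between it and C6.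

Two reaction energies within 1.0 kcal/mol of each other are too close to call; otherwise the more negative one is named as the lower; the reaction energies compared are electronic ones, for the gas phase; the structures of reactants and products were optimised once, at B3LYP-D3(BJ)/def2-SVP, and both levels use them; for both members the reaction energy is taken between the separate, relaxed molecules of the two sides, right-hand side less left-hand side.

The trifluoromethyl member has a reaction energy of -25.8 kcal/mol at M06-2X/def2-TZVP, the difluoromethyl member one of -27.1 kcal/mol; the difluoromethyl member's reaction energy is the lower of the two, by 1.3 kcal/mol.

The reaction energies at ωB97M-V/def2-TZVP are -26.2 kcal/mol (the trifluoromethyl member) and -27.6 kcal/mol (the difluoromethyl member); the difference comes to 1.4 kcal/mol, and the lower value belongs to the difluoromethyl member.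

Run the difluoromethyl member's reaction forwards and the trifluoromethyl member's backwards, on paper: the energy of that exchange is the difluoromethyl member's reaction energy less the trifluoromethyl member's.

From M06-2X/def2-TZVP to ωB97M-V/def2-TZVP, -0.4 kcal/mol is the shift of the trifluoromethyl member's reaction energy and -0.5 kcal/mol that of the difluoromethyl member's; the difference between the two changes by 0.1 kcal/mol, from -1.3 kcal/mol to -1.4 kcal/mol.

In this class, where 30 pairs of 44 reactions are counted, 0.4 kcal/mol is the median size of a difference's change, 0.4 kcal/mol that of a reaction energy's shift; in eight pairs out of ten the change is 0.6 kcal/mol or less; a lower member can be named at M06-2X/def2-TZVP in 23 pairs: at ωB97M-V/def2-TZVP the same member is lower in 23, the other in none, and the call is too close in none; this pair is one of the pairs counted for the class.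

Looking ahead to the next pair of this class, carry the difference at M06-2X/def2-TZVP over unchanged; eight times out of ten the difference at ωB97M-V/def2-TZVP lies within 0.6 kcal/mol of that; in 23 of the 23 ranked pairs the lower member stays the same; single reaction energies are shifted no more than differences in this class: 0.4 kcal/mol against 0.4 kcal/mol in the median; whether either level is right in itself, these counts do not say.

For this pair the rule is off by 0.1 kcal/mol, a miss within the 0.6 kcal/mol that covers eight pairs in ten; and the difluoromethyl member keeps the lower reaction energy from M06-2X/def2-TZVP to ωB97M-V/def2-TZVP.

How often such an estimate holds was counted on some computed cases of the class; for further cases it may hold less often.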